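Note to self: what can be said about this barrier before anything is computed for this molecule? Start with the drawing and go on from there.

The reactant is `N[CH:1]1[NH:2][C:9](=O)[CH2:3]1`, a ring of four atoms: C1, N2, C9 and C3. C1 bears an amino group outside the ring, and C9 bears the doubly bonded oxygen. The products are `N[CH:1]=[CH2:3]` and `O=[C:9]=[NH:2]`. Comparing the two sides, the ring has to come apart into two pieces. C3-C9 breaks and C1-N2 breaks. These are opposite sides of the ring. The two sides that stay, C1-C3 and N2-C9, each rise to a double bond in the products. The whole event reads `N[CH:1]1[NH:2][C:9](=O)[CH2:3]1>>N[CH:1]=[CH2:3].O=[C:9]=[NH:2]`, and at the transition state the reacting atoms form a ring of four atoms, the same four that make up the ring as drawn.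

How high is the climb for this molecule itself? A word on conventions, once: unless something else is named, an energy here is an electronic energy at ωB97M-V/def2-TZVP on geometries from B3LYP-D3(BJ)/def2-SVP in the gas phase, and a barrier is counted from the minimum at the reactant end of the path. For this ring opening the calculation finds a barrier of 33.1 kcal/mol in electronic energy above the minimum at the reactant end of the path at ωB97M-V/def2-TZVP//B3LYP-D3(BJ)/def2-SVP in the gas phase. From one end of the path to the other there is a reaction energy of 9.9 kcal/mol in electronic energy between the minima at the two ends of the path at ωB97M-V/def2-TZVP//B3LYP-D3(BJ)/def2-SVP in the gas phase.

Now back to the opening question. What is there to lean on if the molecule itself is left aside? A set of related reactions, treated as one class.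

The members of the class share this much: C3-C9 and C1-N2 break, and C1-C3 and N2-C9 change their bond order, from one reactant molecule, in the RGD1 data set, computed anew at B3LYP-D3(BJ)/def2-SVP. Nothing else is shared by rule. The numbers of the class are counted over the 40 reactions of this class from the RGD1 data set that we have computed anew, each with a path of our own that joins its two ends.

The anchor from that set is a median barrier of the class of 51.0 kcal/mol in electronic energy above the minimum at the reactant end of the path. That number is a median; it is not this reaction's barrier. How does the card do when asked about this reaction blind? Here the class card's estimate of 51.8 kcal/mol for the barrier in electronic energy above the minimum at the reactant end of the path at ωB97M-V/def2-TZVP//B3LYP-D3(BJ)/def2-SVP in the gas phase, made without this reaction, came out 18.7 kcal/mol too high. How well does the same procedure work across the set? Counting gives a mean absolute error of 11.5 kcal/mol for the card's own estimate of the barrier in electronic energy (the median of the other members), each member left out in turn.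

Last, the lengths of the two breaking bonds at the saddle point. For one of them the class spans a 10th-percentile C3-C9 length of 1.69 Å at the transition states of the class and a 90th-percentile C3-C9 length of 2.57 Å. For the other it has a 10th-percentile C1-N2 length of 1.61 Å, a median C1-N2 length of 2.20 Å and a 90th-percentile C1-N2 length of 2.51 Å. What does the card say for this ring? On the carbon-carbon side, the class card's estimate of 1.89 Å for C3-C9 at the transition state, made without this reaction, came out 0.17 Å too long. On the carbon-nitrogen side, the class card's estimate of 2.14 Å for C1-N2 at the transition state, made without this reaction, came out 0.37 Å too short. The optimised saddle point of this reaction has lengths of 1.72 Å for C3-C9 and 2.51 Å for C1-N2 at the transition state. Which of the two breaking bonds has come further there, and where on the path does the saddle point lie? For the vocabulary, bond orders are Wiberg bond orders in the IAO basis, at B3LYP-D3(BJ)/def2-SVP. On the bonds, at the transition state, C1-N2 is further along than C3-C9. As for its place on the path, this is a late transition state.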